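The methoxycarbonyl member: `COC(=O)[C:6]1=[C:8](C)[CH2:7][S@:9](=O)[O:2][CH2:4]1>>COC(=O)[C:6]([C:8](C)=[CH2:7])=[CH2:4].O=[S:9]=[O:2]`

The ethoxy member: `CCO[C:6]1=[C:8](C)[CH2:7][S@:9](=O)[O:2][CH2:4]1>>CCO[C:6]([C:8](C)=[CH2:7])=[CH2:4].O=[S:9]=[O:2]`

The pair shown is made of two reactions of a single class: each time, from left to right as drawn, a retro-hetero-Diels-Alder loss of sulfur dioxide from a sultine to a diene.

The two reactions differ in one group, the group on C6: the methoxycarbonyl member has a methoxycarbonyl group there, joined through its carbonyl carbon, and the ethoxy member has an ethoxy group, joined through its oxygen. The left-hand side of each reaction holds one molecule, a ring of six atoms in the sequence C6, C8, C7, S9, O2, C4, with a double bond between C6 and C8 and a second oxygen on S9 outside the ring. The right-hand side holds two molecules: sulfur dioxide, which contains S9 and O2, and a diene whose four-carbon chain runs C4, C6, C8, C7, with methylene ends at C4 and C7. In both reactions C7-S9 breaks and C4-O2 breaks. C7-C8, C6-C4 and O2-S9 each rise to a double bond, and C8-C6 drops to a single bond. The varied group stands on C6 on both sides, directly on an atom whose bonds change. On the left-hand side C6 is the ring atom next to C4, an end of the broken C4-O2 bond. On the right-hand side C6 is an inner carbon of the chain, between the methylene end C4 and C8.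

Neither the kind of energy nor the medium changes: each number is an electronic reaction energy in the gas phase; both reaction energies are defined alike: the difference between the separate, relaxed molecules of the two sides, with the left-hand side subtracted; a difference of 1.0 kcal/mol or less is too close to call; above that, the lower reaction energy is the more negative or less positive one; the four numbers rest on the structures optimised at B3LYP-D3(BJ)/def2-SVP.

At B3LYP/def2-SVP the methoxycarbonyl member shows a reaction energy of 10.7 kcal/mol, the ethoxy member one of 5.2 kcal/mol; the difference comes to 5.5 kcal/mol, and the lower value belongs to the ethoxy member.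

At B3LYP-D3(BJ)/def2-SVP, 16.9 kcal/mol is computed as the reaction energy of the methoxycarbonyl member, 11.7 kcal/mol as that of the ethoxy member: the ethoxy member is lower in reaction energy by 5.2 kcal/mol.

The ethoxy member's reaction energy less the methoxycarbonyl member's equals the energy of an exchange on paper, in which the ethoxy member's reaction runs forwards and the methoxycarbonyl member's backwards.

As the level changes, the methoxycarbonyl member's reaction energy shifts by +6.2 kcal/mol, the ethoxy member's by +6.5 kcal/mol; that takes the difference from -5.5 kcal/mol to -5.2 kcal/mol: a change of 0.3 kcal/mol.

From 266 reactions of this class 306 pairs were formed and counted: a reaction energy shifts by 7.6 kcal/mol in the median, a difference by 0.2 kcal/mol (sizes only); eight in ten differences change by 0.7 kcal/mol at most; for the 151 pairs that can be ranked at B3LYP/def2-SVP, the ranking at B3LYP-D3(BJ)/def2-SVP is the same in 142, reversed in none and too close to call in 9; this pair was itself counted for the class.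

If a pair is a new one of this class, carry the difference at B3LYP/def2-SVP over unchanged; eight times out of ten the difference at B3LYP-D3(BJ)/def2-SVP lies within 0.7 kcal/mol of that; in 142 of the 151 ranked pairs the lower member stays the same; single reaction energies are shifted at least twice as much, 7.6 kcal/mol against 0.2 kcal/mol in the median; what is measured is the change of level, not the error of either level.

In this pair the difference changes by 0.3 kcal/mol, within the rule's 0.7 kcal/mol; at B3LYP/def2-SVP as at B3LYP-D3(BJ)/def2-SVP, the lower reaction energy belongs to the ethoxy member.

How often such an estimate holds was counted on some computed cases of the class; for further cases it may hold less often.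

A basis as small as def2-SVP describes oxidised sulfur poorly. With the geometries unchanged, a better level, ωB97M-V/def2-TZVP, gives reaction energies of +10.6 kcal/mol for the methoxycarbonyl member and +5.2 kcal/mol for the ethoxy member.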